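Two bonds have to be made here, and the labels that name them stand in the drawn reaction: `c1(-c2ccc3NC(C=C(c3c2)[C@@H](OC[CH:9]=[CH2:8])C)(C)C)c(OC)cccc1.C1C([C:2]#[N+:3][O-:4])CCCC1>>COc1c(-c2cc3c(NC(C)(C=C3[C@@H](OC[C@@H:9]3[CH2:8][C:2](=[N:3][O:4]3)C3CCCCC3)C)C)cc2)cccc1`. C8-C2 forms, joining the terminal methylene carbon of the substrate to the carbon of the cyclohexyl nitrile oxide. C9-O4 forms, joining the inner alkene carbon to the oxygen of the same nitrile oxide. In the same step C8-C9 becomes a single bond. C2-N3 is a triple bond in the reactant and a double bond in the product. N3-O4 is a single bond in both drawings, with formal charges on N3 and O4 in the reactant and none on them in the product. The product holds a new five-membered ring, with a nitrogen and an oxygen side by side.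

The reaction is a cycloaddition of a nitrile oxide to a terminal alkene.

What sits on the reacting atoms? C8 carries two hydrogens besides its bond to C9. C9 carries one hydrogen and a methylene group, and that methylene is linked through an oxygen to a stereocentre bearing a methyl group and the large ring system of the substrate. C2 carries the cyclohexyl ring, and O4 is bonded to N3 alone. In the product, C9 is a stereocentre. The source of energies and geometries is OrbMol v2, which is a neural network potential. The potential approximates ωB97M-V/def2-TZVPD. Geometries and energies both carry a correction from a small network taught on like steps at the potential's target DFT level.

How long are the two new bonds at the saddle point? The optimised structure has lengths of 2.19 Å for C8-C2 and 2.27 Å for C9-O4 in the transition structure. Beside them stand C8-C2 measuring 1.51 Å at the product end and C9-O4 measuring 1.44 Å at the product end of the path.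

Next come the bond orders, and the charges and the Wiberg bond orders are from GFN2-xTB. Which of the two new bonds carries the greater order, and what do the bonds inside the partners look like? The computation yields C8-C2 with a bond order of 0.26 at the transition state and C9-O4 with a bond order of 0.19. Inside the partners there are C8-C9 with a bond order of 1.70, C2-N3 with a bond order of 2.11 and N3-O4 with a bond order of 1.36.

Which partner gives electrons to the other? Here the substrate has given up electron density at the transition state, and the cyclohexyl nitrile oxide has taken up electron density at the transition state.

How large is the barrier, and what is the energy of the whole step? For these questions, the zero is the complex of the two partners, in gas-phase electronic energy. The computed step has a 15.1 kcal/mol barrier. For the whole step the calculation puts a -48.3 kcal/mol reaction energy, from the first minimum to the last. Only one starting conformer and arrangement of the partners was followed.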